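`CC(=O)c1ccc([C:9]2=[C:5](Cl)[C:2](=[O:3])[C:8](=[O:1])[O:6]2)cc1>>CC(=O)c1ccc([C:9]([C:5](Cl)=[C:2]=[O:3])=[O:6])cc1.[C-:8]#[O+:1]`

`C[Si](C)(C)[C:9]1=[C:5](Cl)[C:2](=[O:3])[C:8](=[O:1])[O:6]1>>C[Si](C)(C)[C:9]([C:5](Cl)=[C:2]=[O:3])=[O:6].[C-:8]#[O+:1]`

As drawn, from left to right, either reaction is a loss of carbon monoxide from a furan-2,3-dione to an alpha-oxoketene.

Same in the 4-acetylphenyl member and the trimethylsilyl member: the ring and all but one of the groups on it. Each reactant is a five-membered ring of four carbons and one oxygen. Going round from the ring oxygen O6: C8 carries the carbonyl oxygen O1, C2 carries the carbonyl oxygen O3, C5 carries a chlorine, and C9 is bonded back to O6. C5 and C9 share the ring double bond.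

Two bonds break, O6-C8 and C8-C2, and none forms. Both breaking bonds end on C8, so C8 leaves the ring with O1 as carbon monoxide and the ring opens. O6-C9 rises to a double bond. C5-C9 drops to a single bond. C2-C5 rises to a double bond. C8-O1 rises to a triple bond.

The one change is the group on C9. In the 4-acetylphenyl member, C9 is bonded to a benzene ring that has an acetyl group at the para position. In the trimethylsilyl member, C9 is bonded to a silicon bearing three methyl groups. Either group sits on C9, right next to O6, one end of the breaking O6-C8 bond. No bond to C9 breaks as drawn, and the group stays on it throughout.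

Products of each: carbon monoxide and an open chain, with the varied group on the C9 carbonyl, then C5 with its chlorine, then C2 and O3 as the ketene end.

Both levels use one set of geometries, optimised at B3LYP-D3(BJ)/def2-SVP; every barrier below is an electronic energy in the gas phase; both members' barriers are counted from the reactant at its lowest located minimum; a gap is called only where it is larger than 1.0 kcal/mol.

At M06-2X/def2-TZVP the calculation gives 34.4 kcal/mol for the 4-acetylphenyl member and 34.9 kcal/mol for the trimethylsilyl member: the two lie 0.5 kcal/mol apart, too close to call.

At ωB97M-V/def2-TZVP one finds a barrier of 32.6 kcal/mol for the 4-acetylphenyl member and of 33.9 kcal/mol for the trimethylsilyl member; the 4-acetylphenyl member's is the lower by 1.3 kcal/mol.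

The 4-acetylphenyl member's barrier moves by -1.8 kcal/mol from M06-2X/def2-TZVP to ωB97M-V/def2-TZVP, the trimethylsilyl member's by -1.0 kcal/mol; the gap, the trimethylsilyl member's barrier less the 4-acetylphenyl member's, goes from +0.5 kcal/mol to +1.3 kcal/mol: a move of 0.8 kcal/mol.

Among 345 counted pairs that 238 reactions of the class form, 1.2 kcal/mol is the median size of a barrier's move and 0.2 kcal/mol that of a gap's; eight of ten gaps move by 0.6 kcal/mol or less; of the 196 pairs whose gap is called at M06-2X/def2-TZVP, the order at ωB97M-V/def2-TZVP is the same in 186, the reverse in none and too close to call in 10; this pair is among those counted.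

Should a further pair of this class come up, the gap at ωB97M-V/def2-TZVP is usually found within 0.6 kcal/mol of the gap at M06-2X/def2-TZVP; the barriers themselves move at least twice as far: 1.2 kcal/mol in the median against 0.2 kcal/mol; none of these numbers says how accurate either level is.

Here the gap moves by 0.8 kcal/mol, which is beyond the allowance of 0.6 kcal/mol; the order of the two is too close to call at M06-2X/def2-TZVP and called at ωB97M-V/def2-TZVP, with the 4-acetylphenyl member the lower.

How often such an estimate holds was counted on some computed cases of the class; for further cases it may hold less often.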